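I start at the reactant end, with the two partners as drawn and every old bond still in place: `O=C1CC[N+:3](=[CH2:5])[N-:8]1.CC(=O)N(C)[CH:2]=[CH2:4]>>CC(=O)N(C)[C@H:2]1[N:8]2C(=O)CC[N:3]2[CH2:5][CH2:4]1`. The step drawn here, read from left to right, is a 1,3-dipolar cycloaddition of an azomethine imine to an alkene.

I take the left partner first. `[CH2:5]=[N+:3]1CCC(=O)[N-:8]1` is a five-membered ring with a carbonyl group in it. Two of its ring atoms are the nitrogens N3 and N8, and they are bonded to each other. N3 carries the formal positive charge and a double bond out of the ring to the methylene carbon C5. N8 carries the formal negative charge and is also bonded to the carbonyl carbon.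

Now the right partner. `[CH2:4]=[CH:2]N(C)C(C)=O` is an alkene with C2 and C4 as its two carbons. C2 has one hydrogen and carries an amide nitrogen, which also bears a methyl group and an acetyl group. C4 is the methylene end.

Now the bonds. Two bonds form: C5-C4 and N8-C2. C5-N3 drops to a single bond, and C4-C2 drops to a single bond. I name the atoms of the new ring: C2, C4, C5, N3 and N8. The product, `CC(=O)N(C)[C@@H:2]1[CH2:4][CH2:5][N:3]2CCC(=O)[N:8]12`, keeps the old ring and carries the new one beside it. In the product, N3 and N8 carry no formal charge. C2 holds N8, C4 and the amide nitrogen, so the amide group stays on as a side chain.

That is all the drawing gives me. I fix my terms and go to the calculation. Energies are given in electronic energy at B3LYP-D3(BJ)/def2-SVP in the gas phase and a barrier is counted from the complex of the two partners, unless something else is named. The bond orders are of Wiberg's kind, in the IAO basis.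

Where does the transition state lie? The transition state lies at 33% of the stretch of the path in which the bonds change. I look at C5-C4 and N8-C2 there: the point at 33% of the stretch of the path in which the bonds change has an electronic energy at B3LYP-D3(BJ)/def2-SVP in the gas phase of 13.7 kcal/mol above the complex of the two partners, with 2.05 Å for C5-C4 (bond order 0.47), 2.54 Å for N8-C2 (0.17).

How high is that saddle? The calculation gives a 13.7 kcal/mol barrier in electronic energy above the complex of the two partners at B3LYP-D3(BJ)/def2-SVP in the gas phase. Beside it stands an 18.4 kcal/mol barrier in electronic energy above the complex of the two partners at ωB97M-V/def2-TZVP//B3LYP-D3(BJ)/def2-SVP in the gas phase.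

Do C5-C4 and N8-C2 change together or one after the other? Along the path N8-C2 lags behind C5-C4. I place each bond on the stretch: C5-C4 is half changed at 35% of the stretch of the path in which the bonds change, and N8-C2 is half changed at 69% of that stretch. I note that along the path the bonds change in one stage.

I go on along the path and look again at C5-C4 and N8-C2: the point at 98% of the stretch of the path in which the bonds change has an electronic energy at B3LYP-D3(BJ)/def2-SVP in the gas phase of 12.1 kcal/mol below the complex of the two partners, with 1.54 Å for C5-C4 (bond order 0.99), 1.61 Å for N8-C2 (0.85).

The point at 98% of that stretch is not the path's end: its energy stands 13.9 kcal/mol above the minimum at the product end of the path. The calculation finds a reaction energy that comes to -26.0 kcal/mol in electronic energy between the minima at the two ends of the path at B3LYP-D3(BJ)/def2-SVP in the gas phase.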